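In the nitrile imine `C[N-:6][N+:8]#[C:9]C(F)(F)F`, C9 carries the trifluoromethyl group and N6 carries a methyl group and the formal negative charge. N8, with the formal positive charge, stands between them. In the alkene `CC(=O)N(C)[C:5](C)=[CH2:4]`, C5 carries a methyl group and the nitrogen of an acetamide unit, and that nitrogen has a methyl group of its own. C4 is a bare methylene end.

What does the step make of them? As a whole it is drawn as `C[N-:6][N+:8]#[C:9]C(F)(F)F.CC(=O)N(C)[C:5](C)=[CH2:4]>>CC(=O)N(C)[C@:5]1(C)[C:9](C(F)(F)F)=[N:8][N:6](C)[CH2:4]1`. The two bonds that form are C9-C5 and N6-C4, while C5-C4 drops to a single bond and N8-C9 drops from a triple to a double bond. The product holds a five-membered ring of C5, C9, N8, N6 and C4, with C5 as a quaternary ring carbon.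

The step drawn here, read from left to right, is a 1,3-dipolar cycloaddition of a nitrile imine to an alkene.

What would one expect from these structures? The forecaster reasoned that the trifluoromethyl group would lower the empty orbital of the dipole and that the amide nitrogen would raise the filled orbital of the alkene. It expected a good electronic pairing from this. The forecaster reasoned that C9 would more naturally join C4, so the bond from C9 to C5 should cost some electronic matching. The quaternary centre forming at C5 was thought to add a further cost. The forecaster still expected a barrier kept in bounds by a highly reactive dipole.

For the reaction energy, the forecaster reasoned that two new sigma bonds would be gained at the expense of the alkene pi bond and the weak pi system of the dipole. It expected the quaternary centre and the lost conjugation between amide nitrogen and alkene to trim that gain.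

How high is the barrier? Unless something else is named, an energy here is an electronic energy at ωB97M-V/def2-TZVP on geometries from B3LYP-D3(BJ)/def2-SVP in the gas phase and a barrier is counted from the separated molecules. The saddle point stands at a 10.7 kcal/mol barrier above the separated molecules, in electronic energy at ωB97M-V/def2-TZVP//B3LYP-D3(BJ)/def2-SVP in the gas phase. The blind forecast of 14.0 kcal/mol for the barrier in electronic energy above the separated molecules at ωB97M-V/def2-TZVP//B3LYP-D3(BJ)/def2-SVP in the gas phase turned out 3.3 kcal/mol too high.

What happens as vibrational terms come in? Zero-point energy gives an 11.7 kcal/mol barrier above the separated molecules, in electronic energy with zero-point energy at ωB97M-V/def2-TZVP//B3LYP-D3(BJ)/def2-SVP in the gas phase. Enthalpy comes next, with an 11.0 kcal/mol barrier above the separated molecules, in enthalpy at ωB97M-V/def2-TZVP//B3LYP-D3(BJ)/def2-SVP in the gas phase. The following kind is free energy. Going from electronic energy to free energy (harmonic, 1 atm) at B3LYP-D3(BJ)/def2-SVP in the gas phase raises the barrier, counted from the separated molecules, by 16.7 kcal/mol. The saddle point then stands at a 27.4 kcal/mol barrier above the separated molecules, in free energy (harmonic, 1 atm) at ωB97M-V/def2-TZVP//B3LYP-D3(BJ)/def2-SVP in the gas phase.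

What of the soft vibrations? In the treatment of low modes after Grimme, each vibration's entropy lies between that of a harmonic oscillator and that of a free rotor, the softer vibrations lying closer to the rotor, while zero-point energy and enthalpy stay harmonic. This treatment yields a 27.0 kcal/mol barrier above the separated molecules, in free energy (low modes after Grimme, 1 atm) at ωB97M-V/def2-TZVP//B3LYP-D3(BJ)/def2-SVP in the gas phase.

The last choice is the standard state. The harmonic treatment then stands at a 25.5 kcal/mol barrier above the separated molecules, in free energy (harmonic, 1 M) at ωB97M-V/def2-TZVP//B3LYP-D3(BJ)/def2-SVP in the gas phase. The treatment after Grimme stands at a 25.1 kcal/mol barrier above the separated molecules, in free energy (low modes after Grimme, 1 M) at ωB97M-V/def2-TZVP//B3LYP-D3(BJ)/def2-SVP in the gas phase.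

Where does the step lead? The path ends with a reaction energy of -62.7 kcal/mol between the minima at the two ends of the path, in electronic energy at ωB97M-V/def2-TZVP//B3LYP-D3(BJ)/def2-SVP in the gas phase. The two minima also show a reaction energy of -55.4 kcal/mol between the minima at the two ends of the path, in electronic energy at B3LYP-D3(BJ)/def2-SVP in the gas phase. The step also carries a reaction energy of -69.7 kcal/mol between the separate, relaxed molecules of the two sides, in electronic energy at ωB97M-V/def2-TZVP//B3LYP-D3(BJ)/def2-SVP in the gas phase. The blind forecast of -45.0 kcal/mol for the reaction energy in electronic energy between the separate, relaxed molecules of the two sides at ωB97M-V/def2-TZVP//B3LYP-D3(BJ)/def2-SVP in the gas phase turned out 24.7 kcal/mol too high.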